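Two molecules are compared here, and they share one skeleton. The reaction of the (methoxycarbonyl)methyl member is drawn as `CC/[N:2]=[C:6](\C)[O:9][C:8](=O)CC(=O)OC>>CC[N:2]([C:6](C)=[O:9])[C:8](=O)CC(=O)OC`, and that of the acetoxymethyl member as `CC/[N:2]=[C:6](\C)[O:9][C:8](=O)COC(C)=O>>CC[N:2]([C:6](C)=[O:9])[C:8](=O)COC(C)=O`.

In both, N2 carries an ethyl group and is doubly bonded to C6. C6 carries a methyl group and O9, and O9 links C6 to the carbonyl carbon C8. The acyl group moves from oxygen to nitrogen: N2-C8 forms and O9-C8 breaks. C6-O9 rises to a double bond, and C6-N2 drops to a single bond.

What has been changed? Only the group on C8. One member has a methylene there bearing a methoxycarbonyl group, and the other has a methylene bearing an acetoxy group. The varied group stands on C8, an atom that gains one bond and loses another.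

What should this do to the barrier? The forecaster reasoned that the barrier would turn mainly on how electrophilic C8 is. Both groups were expected to draw electron density away from C8. The forecaster argued that an oxygen attached to the carbon next to C8 would withdraw more strongly than a carbonyl carbon attached there. The forecaster concluded that the acetoxymethyl member would have the lower barrier. It guessed a size for the gap as well.

The setting, unless another is named: electronic energy, ωB97M-V/def2-TZVP//B3LYP-D3(BJ)/def2-SVP, the gas phase, with a barrier measured from the reactant at its lowest located minimum. Now the order of the two barriers. The blind forecast that the acetoxymethyl member would have the lower barrier does not hold: the barrier in electronic energy above the reactant at its lowest located minimum at ωB97M-V/def2-TZVP//B3LYP-D3(BJ)/def2-SVP in the gas phase for the (methoxycarbonyl)methyl member, 16.8 kcal/mol, is lower than that for the acetoxymethyl member, 18.3 kcal/mol. As for the gap between the members, the barrier in electronic energy above the reactant at its lowest located minimum at ωB97M-V/def2-TZVP//B3LYP-D3(BJ)/def2-SVP in the gas phase of the (methoxycarbonyl)methyl member lies 1.5 kcal/mol below that of the acetoxymethyl member. The blind forecast of 1.5 kcal/mol for the gap by which the acetoxymethyl member would lie below the other, both barriers taken in electronic energy above the reactant at its lowest located minimum at ωB97M-V/def2-TZVP//B3LYP-D3(BJ)/def2-SVP in the gas phase, came out 3.0 kcal/mol too large.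

Next come the transition states. The bonds to ask about are N2-C8 and O9-C8, the two that meet at the varied position. By bond order is meant the Wiberg bond order in the IAO basis, at B3LYP-D3(BJ)/def2-SVP. Taking the members in turn, O9-C8 and N2-C8 are about equally far along at the transition state of the (methoxycarbonyl)methyl member, and O9-C8 and N2-C8 are about equally far along at the transition state of the acetoxymethyl member. For the place on the path, the transition state is central in both members. For the remaining measures at the saddle point, the two members are about the same in the N2-C8 distance, the O9-C8 distance, the mean share of their change in bond order that the two forming and breaking bonds have made and the synchronicity, all at the transition state.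

Where does the step end? In each product N2 carries the ethyl group, C6 and C8, and O9 stays on C6 as a carbonyl oxygen. The reaction energy in electronic energy between the reactant and the product, each at its lowest located minimum at ωB97M-V/def2-TZVP//B3LYP-D3(BJ)/def2-SVP in the gas phase for the (methoxycarbonyl)methyl member, -20.1 kcal/mol, is lower than that for the acetoxymethyl member, -18.0 kcal/mol.

One further comparison of barriers remains. The barrier in electronic energy above the reactant at its lowest located minimum at B3LYP-D3(BJ)/def2-SVP in the gas phase for the acetoxymethyl member, 15.9 kcal/mol, and that for the (methoxycarbonyl)methyl member, 16.5 kcal/mol, are about the same.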